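`[Cl:8][C:6][Cl:3].CC(C)(C(F)(F)F)[C:4]#[CH:5]>>CC(C)(C(F)(F)F)[C:4]1=[CH:5][C:6]1([Cl:8])[Cl:3]`

`[Cl:8][C:6][Cl:3].CC(C)(C)OC(C)(C)[C:4]#[CH:5]>>CC(C)(C)OC(C)(C)[C:4]1=[CH:5][C:6]1([Cl:8])[Cl:3]`

One class holds both reactions shown: taken from left to right as drawn, either one is an addition of a singlet carbene to an alkyne (a cyclopropene forms).

The single change between the two structures lies in one group: the trifluoromethyl member carries a trifluoromethyl group at the place where the tert-butoxy member carries a tert-butoxy group. On the left-hand side of each reaction stand two molecules: the carbene, whose carbon C6 bears the chlorine atoms Cl3 and Cl8, and a terminal alkyne, whose C5 bears hydrogen and whose C4 bears a carbon with two methyl groups. On the right-hand side of each stands one molecule, a cyclopropene with a three-membered ring. The new bonds on that side are C6-C5 and C6-C4, the same two in both reactions. No drawn bond breaks, and C5-C4, a triple bond on the left-hand side, is a double bond on the right-hand side. The changed group sits on none of C4, C5 and C6. On both sides of each reaction it is attached to the carbon with the two methyl groups, and this carbon is bonded to C4. The trifluoromethyl group is attached there through its carbon, the tert-butoxy group through its oxygen.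

Either member's reaction energy is a difference between the separate, relaxed molecules of the two sides: right-hand side less left-hand side; what is compared throughout is the electronic reaction energy at B3LYP-D3(BJ)/def2-SVP; two reaction energies within 1.0 kcal/mol of each other are too close to call; otherwise the more negative one is named as the lower; structures are not part of the comparison: reactants and products are the gas-phase ones in both media. The reaction energies in the gas phase are -74.4 kcal/mol (the trifluoromethyl member) and -75.1 kcal/mol (the tert-butoxy member): a difference of 0.7 kcal/mol, too close to call. In a conductor-like polarizable continuum model of acetonitrile the reaction energy of the trifluoromethyl member is -73.3 kcal/mol and that of the tert-butoxy member -74.7 kcal/mol, so that the tert-butoxy member lies 1.4 kcal/mol lower. Run the tert-butoxy member's reaction forwards and the trifluoromethyl member's backwards, on paper: the energy of that exchange is the tert-butoxy member's reaction energy less the trifluoromethyl member's. On going from the gas phase to the conductor-like model of acetonitrile the reaction energy of the trifluoromethyl member shifts by +1.1 kcal/mol, the one of the tert-butoxy member by +0.4 kcal/mol: the difference goes from -0.7 kcal/mol to -1.4 kcal/mol, a change of 0.7 kcal/mol. For 177 counted pairs from 135 reactions of the class, a pair's difference changes by a median of 0.3 kcal/mol, against 0.4 kcal/mol for a reaction energy alone, both as sizes; in eight pairs out of ten the change is 0.7 kcal/mol or less; ranking is possible in the gas phase for 79 pairs: in the conductor-like model of acetonitrile the ranking comes out the same in 67, opposite in none, too close to call in 12; the pairs counted for the class include this pair. For one more pair from the class, carry the difference in the gas phase over unchanged; eight times out of ten the difference in the conductor-like model of acetonitrile lies within 0.7 kcal/mol of that; the lower member stays the lower in 67 of 79 pairs that can be ranked; one reaction energy alone shifts by 0.4 kcal/mol in the median, more than the 0.3 kcal/mol of a difference but short of double; what is measured is the change of medium, not the error of the continuum model. This pair: a change of 0.7 kcal/mol in the difference, within the 0.7 kcal/mol that covers eight pairs in ten; and a ranking is possible in the conductor-like model of acetonitrile (the tert-butoxy member lower) but not in the gas phase.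

How often such an estimate holds was counted on some computed cases of the class; for further cases it may hold less often.

B3LYP-D3(BJ)/def2-SVP puts the gas-phase reaction energies too low: on the same geometries ωB97M-V/def2-TZVP gives -68.4 kcal/mol for the trifluoromethyl member and -68.9 kcal/mol for the tert-butoxy member.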